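Question: for the rearrangement `C[C:1](=[O:7])/[C:6](O)=[CH:8]\[C:3](=O)[CH3:4]>>C[C:1]1=[C:6](O)[CH:8]([CH3:4])[C:3](=O)[O:7]1`, say from the structures which bonds change, and then follow the calculated path from the reactant end to the product end.

Start with the groups as drawn. The reactant `[CH3:4][C:3](=O)/[CH:8]=[C:6](/O)[C:1](C)=[O:7]` is an open chain. C1 is a ketone carbon that carries a methyl group and the carbonyl oxygen O7. Next to it stands C6, which bears a hydroxyl group and is joined by a double bond to C8. C8 carries one hydrogen and is bonded to C3, a second ketone carbon. C3 bears the methyl carbon C4. The product `C[C:1]1=[C:6](O)[CH:8]([CH3:4])[C:3](=O)[O:7]1` is a ring of five atoms made of C1, C6, C8, C3 and O7. Within it C3 keeps its carbonyl oxygen, and C8 now carries the methyl group.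

The list of bond changes can be read from this. C3-O7 forms and closes the ring. C4-C8 forms. C4-C3 breaks. C1-O7 drops to a single bond, C6-C1 rises to a double bond, and C6-C8 drops to a single bond. At the transition state the reacting atoms form a ring of six atoms.

What would one expect from the structures alone? The forecaster reasoned that the ring closure by O7 onto C3 should develop ahead of any motion of the methyl group. It reasoned that only the closed ring would give the methyl group a cause to move. From this the forecaster expected a path in two stages through one transition state, ring closure and then methyl shift. The forecaster pictured the shift itself as a bridging motion in which the old and the new bond of C4 would change together. The forecaster thought that the transition state would belong to the methyl transfer, so it expected a late transition state. The forecaster argued that a methyl group should migrate reluctantly, that no acid or base would assist, and that the barrier should therefore be high.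

Now the calculated path. Two conventions come ahead of the numbers: what follows is electronic energy at B3LYP-D3(BJ)/def2-SVP in the gas phase wherever nothing else is named, with each barrier counted from the minimum at the reactant end of the path, and bond orders are Wiberg bond orders in the IAO basis and charges are IAO charges.

Look at the start of the stretch, at the distance from O7 to C3 and at where the methyl carbon stands: at 3% of the stretch of the path in which the bonds change the electronic energy at B3LYP-D3(BJ)/def2-SVP in the gas phase is 17.5 kcal/mol above the minimum at the reactant end of the path, with C4-C8 at 2.45 Å (bond order 0.01), C3-O7 at 2.08 Å (0.14), C4-C3 at 1.54 Å (0.96).

The next thing to ask is how high the top of the path lies. The calculation finds a barrier of 49.1 kcal/mol in electronic energy above the minimum at the reactant end of the path at B3LYP-D3(BJ)/def2-SVP in the gas phase. On the same geometries the second level yields a barrier of 50.1 kcal/mol in electronic energy above the minimum at the reactant end of the path at ωB97M-V/def2-TZVP//B3LYP-D3(BJ)/def2-SVP in the gas phase. The blind forecast of 48.0 kcal/mol for the barrier in electronic energy above the minimum at the reactant end of the path at B3LYP-D3(BJ)/def2-SVP in the gas phase came out 1.1 kcal/mol too low, which counts as a hit.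

Where does the top lie among the bond changes? The transition state lies at 47% of the stretch of the path in which the bonds change. On that location, the blind forecast that the transition state would be late does not hold: judged by how far the bond changes have come, the transition state is central.

Then the sequence of the two forming bonds: along the path C3-O7 changes before C4-C8. For the two bonds of the methyl carbon, the blind forecast that the two bonds would change together along the path is left without a verdict here.

The number of stages is the remaining matter. The forecast that the path would run in two stages does not hold: the path has a single stage.

Finally look at the product end, at the ring bond to O7 and at the methyl carbon on its new neighbour: at 98% of the stretch of the path in which the bonds change the electronic energy at B3LYP-D3(BJ)/def2-SVP in the gas phase is 9.5 kcal/mol above the minimum at the reactant end of the path, with C4-C8 at 1.63 Å (bond order 0.93), C3-O7 at 1.39 Å (0.99), C4-C3 at 2.25 Å (0.05).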